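Let us put the two molecules on the board: `COC(=O)[N:8]=[N+:9]=[N-:6]`, the azide, and `CS(=O)(=O)[C:2](C)=[CH2:4]`, the alkene. In the azide, N8, N9 and N6 run in a chain, and N8 carries the methoxycarbonyl group. In the alkene, C2 carries a methyl group and a methylsulfonyl group, and C4 is a methylene end. Both paths start from these same two structures, and both close a ring of five atoms, holding N8, N9, N6, C2 and C4. What differs between them is the pairing of the ends.

The substituted carbon at terminal nitrogen path is drawn as `COC(=O)[N:8]=[N+:9]=[N-:6].CS(=O)(=O)[C:2](C)=[CH2:4]>>COC(=O)[N:8]1[N:9]=[N:6][C@@:2](C)(S(C)(=O)=O)[CH2:4]1`: N8-C4 forms and N6-C2 forms. Its product, `COC(=O)N1C[C@](C)(S(C)(=O)=O)N=N1`, has the methylene carbon bonded to the nitrogen with the methoxycarbonyl group. The substituted carbon at substituted nitrogen path is drawn as `COC(=O)[N:8]=[N+:9]=[N-:6].CS(=O)(=O)[C:2](C)=[CH2:4]>>COC(=O)[N:8]1[N:9]=[N:6][CH2:4][C@:2]1(C)S(C)(=O)=O`: N8-C2 forms and N6-C4 forms. In its product, `COC(=O)[N:8]1[N:9]=[N:6][CH2:4][C@:2]1(C)S(C)(=O)=O`, the carbon with the two groups is bonded directly to the nitrogen with the methoxycarbonyl group. On each path C2-C4 drops to a single bond, and N8-N9 drops to a single bond.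

We need one definition on the board: by bond order is meant the Wiberg bond order in the IAO basis, at B3LYP-D3(BJ)/def2-SVP. Now we can write down what is open. At each transition state, how far has each new bond come? Do the two new bonds of a path keep pace? Which pairing has the lower barrier, and by how much?

We walk the substituted carbon at terminal nitrogen path to its saddle point: N8-C4 has made 33% of its change in bond order at the transition state of the substituted carbon at terminal nitrogen path, and N6-C2 has made 30% of its change in bond order. On average the two forming bonds stand at 32% of their change in bond order.

Now we turn to the substituted carbon at substituted nitrogen path: N8-C2 has made 29% of its change in bond order at the transition state of the substituted carbon at substituted nitrogen path, and N6-C4 has made 40% of its change in bond order. On average the two forming bonds stand at 35% of their change in bond order.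

Next we want energies, and we agree on the terms: here the level is ωB97M-V/def2-TZVP//B3LYP-D3(BJ)/def2-SVP in the gas phase, energies are told in electronic energy and a barrier is measured from the separated molecules, save where something else is named. How high are the two saddle points? In the calculation, from the substituted carbon at terminal nitrogen path to the substituted carbon at substituted nitrogen path the barrier in electronic energy above the separated molecules at ωB97M-V/def2-TZVP//B3LYP-D3(BJ)/def2-SVP in the gas phase goes up by 1.4 kcal/mol, from 20.1 kcal/mol to 21.5 kcal/mol. As for the verdict, the substituted carbon at terminal nitrogen path is favoured over the substituted carbon at substituted nitrogen path, of the paths computed.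

What sets the two transition states apart? We begin with the overall progress of the new bonds: the mean share of their change in bond order that the two forming bonds have made at the transition state of the substituted carbon at terminal nitrogen path, 32%, and that at the transition state of the substituted carbon at substituted nitrogen path, 35%, are about the same. How evenly do the two bonds of each path form? The synchronicity at the transition state of the substituted carbon at substituted nitrogen path, 0.84, is smaller than that at the transition state of the substituted carbon at terminal nitrogen path, 0.96. For the path with the value of the two, we look at its pair of bonds once again: at the transition state of the substituted carbon at terminal nitrogen path, N8-C4 and N6-C2 are about equally far along. And where do the saddle points stand between the two ends of the path? Here we find that the transition state is early in both paths.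

How do the two products compare in energy? We write that the reaction energy in electronic energy between the separate, relaxed molecules of the two sides at ωB97M-V/def2-TZVP//B3LYP-D3(BJ)/def2-SVP in the gas phase on the substituted carbon at terminal nitrogen path, -31.9 kcal/mol, and that on the substituted carbon at substituted nitrogen path, -31.5 kcal/mol, are about the same. One line remains for the board, the barriers at the level of the geometries themselves: the barrier in electronic energy above the separated molecules at B3LYP-D3(BJ)/def2-SVP in the gas phase on the substituted carbon at terminal nitrogen path, 12.3 kcal/mol, and that on the substituted carbon at substituted nitrogen path, 12.5 kcal/mol, are about the same.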